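In `C[c:4]1[n:9][cH:7][cH:3][n:11][n:5]1` a six-membered ring holds three nitrogen atoms, N5, N9 and N11, and three carbon atoms, C3, C4 and C7. C4 carries a methyl group and stands between N5 and N9, while C3 carries a hydrogen and stands between C7 and N11. In `O=C/[CH:10]=[CH:2]/C(F)(F)F` the double bond C10-C2 has an aldehyde group on C10 and a trifluoromethyl group on C2. The drawn product `C[C@@:4]12[N:9]=[CH:7][C@@H:3]([N:11]=[N:5]1)[C@H:2](C(F)(F)F)[C@H:10]2C=O` joins the two molecules at two places: C4-C10 forms, and C3-C2 forms. C10-C2 drops to a single bond. N5-N11 rises to a double bond, and so does N9-C7. Three two-atom bridges then span C4 and C3: N5-N11, N9-C7 and C10-C2.

From these structures alone, the forecaster reasoned that both partners would be electron-poor and that the pairing would be poorly matched. The forecaster expected the barrier to pay for that mismatch and for the disruption of the six-membered ring. The forecaster reasoned that both new bonds would form in one concerted event through a single transition state. The forecaster thought that C3 with its lone hydrogen would bond more readily than C4 with its methyl group. It expected C3-C2 to run ahead of C4-C10 because of that methyl group and the aldehyde group near C10. The forecaster reasoned that the disruption of the ring and the poor match would place the transition state late.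

The path can now be followed from its reactant end. From here on, energies are given in electronic energy at B3LYP-D3(BJ)/def2-SVP in the gas phase, unless something else is named, and a barrier is counted from the complex of the two partners. Bond orders are Wiberg bond orders in the IAO basis. The two carbon pairs that end up bonded are what there is to watch in the molecule. 1% into the stretch of the path in which the bonds change, the electronic energy at B3LYP-D3(BJ)/def2-SVP in the gas phase stands at 9.8 kcal/mol above the complex of the two partners; C4-C10 is 2.69 Å long (bond order 0.04), C3-C2 is 2.61 Å long (0.06).

Where does the transition state lie? The transition state comes at 53% of the stretch of the path in which the bonds change. The calculation finds a barrier of 23.3 kcal/mol in electronic energy above the complex of the two partners at B3LYP-D3(BJ)/def2-SVP in the gas phase. Beside it stands a barrier of 24.6 kcal/mol in electronic energy above the complex of the two partners at ωB97M-V/def2-TZVP//B3LYP-D3(BJ)/def2-SVP in the gas phase. On the height of the climb, the blind forecast of 27.0 kcal/mol for the barrier in electronic energy above the complex of the two partners at B3LYP-D3(BJ)/def2-SVP in the gas phase lies 3.7 kcal/mol over the calculated value. As for its place on the path, the blind forecast that the transition state would be late does not hold: judged by how far the bond changes have come, the transition state is central.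

Do the two new bonds change together or one after the other? C3-C2 reaches half of its change at 53% of the stretch of the path in which the bonds change, and C4-C10 reaches half of its change at 65% of that stretch. The blind forecast that C3-C2 would change before C4-C10 along the path has the numbers leaning in its favour: they put C3-C2 ahead, though not by enough on every measure for a firm call.

The next place to look is the product end of the stretch, with the same two carbon pairs in view. 96% into the stretch of the path in which the bonds change, the electronic energy at B3LYP-D3(BJ)/def2-SVP in the gas phase stands at 4.2 kcal/mol above the complex of the two partners; C4-C10 is 1.77 Å long (bond order 0.80), C3-C2 is 1.60 Å long (0.90). For the course of the whole path, the blind forecast that the path would run in one stage holds: along the path the bonds change in one stage.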